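Look at the starting molecule with me: `C[N:5]1C[CH:1](O)C1`. You see a ring of four atoms, one of them the nitrogen N5, which also carries a methyl group. Across the ring from N5 sits C1, and C1 bears a hydroxyl group and the hydrogen H1. Now look at what comes out: `C[NH+:5]1C[C-:1](O)C1`. What has moved? Only H1. The bond C1-H1 breaks, and the bond N5-H1 forms. Read the formal charges off the drawing: N5 now has four bonds and a positive charge, C1 has three bonds and a negative charge. The ring skeleton is drawn the same on both sides. In the calculation the reacting atoms form a ring of four atoms at the transition state.

How high is the climb for such a hydrogen shift? Before you touch the case itself, you can ask what related reactions do. What makes them related?

The class is defined by the bonds that form and break (N5-H1 forms, and C1-H1 breaks), by one reactant molecule and by the data set of Grambow, Pattanaik and Green, computed anew at B3LYP-D3(BJ)/def2-SVP; nothing else is shared by rule. The numbers of the class are counted over 52 of the reactions of this class from the data set of Grambow, Pattanaik and Green that we have computed anew, drawn by lot, each with a path of our own that joins its two ends.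

You need one convention before the energies arrive: unless something else is named, an energy here is an electronic energy at ωB97M-V/def2-TZVP on geometries from B3LYP-D3(BJ)/def2-SVP in the gas phase, and a barrier is counted from the minimum at the reactant end of the path.

How closely does such a card hit its own entries? Testing it on itself yields a mean absolute error of 7.1 kcal/mol for the card's own estimate of the barrier in electronic energy (the median of the other members), each member left out in turn. Keep that figure in mind as the yardstick for what comes next.

Where does the anchor lie? The count over these reactions has a median barrier of the class of 75.6 kcal/mol in electronic energy above the minimum at the reactant end of the path. How wide is the spread around it? At one end stands a 10th-percentile barrier of the class of 66.1 kcal/mol. At the other end stands a 90th-percentile barrier of the class of 88.1 kcal/mol. Remember what a median is: a statement about the set. It is not the barrier of our molecule, which still waits for its own number.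

What does the card say for our reaction, and how did that turn out? Here is the answer in one clause: the class card's estimate of 75.5 kcal/mol for the barrier in electronic energy above the minimum at the reactant end of the path at ωB97M-V/def2-TZVP//B3LYP-D3(BJ)/def2-SVP in the gas phase, made without this reaction, came out 4.8 kcal/mol too low.

Now the case itself. For the shift of H1 the saddle point lies at a barrier of 80.3 kcal/mol in electronic energy above the minimum at the reactant end of the path at ωB97M-V/def2-TZVP//B3LYP-D3(BJ)/def2-SVP in the gas phase. And where does the path end? The charge-separated product comes with a reaction energy of 70.1 kcal/mol in electronic energy between the minima at the two ends of the path at ωB97M-V/def2-TZVP//B3LYP-D3(BJ)/def2-SVP in the gas phase. As for the position of the saddle point along the path, this is a late transition state.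

The lengths remain. What do the two bonds look like across the set? For the bond to nitrogen you find a median N5-H1 length of 1.18 Å at the transition states of the class, beside a 10th-percentile N5-H1 length of 1.14 Å. For the bond to carbon you find a median C1-H1 length of 1.39 Å. How did the card do for N5-H1 in our molecule? For that bond, the class card's estimate of 1.18 Å for N5-H1 at the transition state, made without this reaction, came out 0.02 Å too short. And for C1-H1? For this one, the class card's estimate of 1.39 Å for C1-H1 at the transition state, made without this reaction, came out 0.25 Å too short. The optimised saddle point of our own reaction has 1.20 Å for N5-H1 and 1.64 Å for C1-H1 at the transition state.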